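What the forecaster could see: the structures, the list of bonds that change, the level and the medium. What it could not see: any number from the calculation. The reaction as drawn is `[H]/N=[CH:6]/[O:8][CH:7]1[CH2:3][C:1]1(C)[NH2:2]>>C[C:1](=[CH2:3])[CH:7]=[O:8].[H]/N=[CH:6]/[NH2:2]`.

Reading the reactant carefully, C1, C3 and C7 make a three-membered ring. C1 carries a methyl group and the amino nitrogen N2. C7 carries O8, and O8 is bonded to C6, the carbon of a group with a carbon-nitrogen double bond. C3 is the methylene of the ring. N2 and C6 are not bonded in the reactant. Reading across the arrow, N2-C6 forms, while O8-C6, C7-C3 and C1-N2 break. C7-O8 rises to a double bond, and so does C1-C3. That leaves two molecules, one holding C1, C3, C7 and O8, the other holding C6 and N2.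

The forecaster reasoned that N2 would reach over to C6 and that electrons would flow round the array in one event. It expected the ring opening and the new conjugated carbonyl system to pull the reaction forward. It also expected a price: the rigid ring would have to distort to let N2 approach C6. Breaking an oxygen-carbon bond and a ring carbon-carbon bond in one event should cost a good deal before the new double bonds repay it. The forecaster inferred a figure for the barrier from that balance. The forecaster reasoned that the contact from N2 to C6 would drive everything else. The breaking bonds should then be stretched only moderately, and it guessed a length each for C1-N2 and C7-C3. The forecaster pictured bond making and bond breaking in balance, so the saddle point should sit near the middle of the path.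

Now the energetics. Unless something else is named, an energy here is an electronic energy at M06-2X/def2-TZVP on geometries from B3LYP-D3(BJ)/def2-SVP in the gas phase, and a barrier is counted from the minimum at the reactant end of the path. The climb comes out as a barrier of 60.3 kcal/mol in electronic energy above the minimum at the reactant end of the path at M06-2X/def2-TZVP//B3LYP-D3(BJ)/def2-SVP in the gas phase. The blind forecast of 45.0 kcal/mol for the barrier in electronic energy above the minimum at the reactant end of the path at M06-2X/def2-TZVP//B3LYP-D3(BJ)/def2-SVP in the gas phase came out 15.3 kcal/mol too low. For the overall change the calculation arrives at a -3.1 kcal/mol reaction energy in electronic energy between the minima at the two ends of the path at M06-2X/def2-TZVP//B3LYP-D3(BJ)/def2-SVP in the gas phase.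

Next comes the ring bond. The optimised geometries carry a C7-C3 distance of 1.50 Å at the reactant end of the path and a C7-C3 distance of 1.87 Å at the transition state. The forecast of 2.10 Å for C7-C3 came out 0.23 Å too long.

Now the bond from C1 to the amino nitrogen. Here the computed structures have a C1-N2 distance of 1.44 Å at the reactant end of the path and a C1-N2 distance of 1.58 Å at the transition state. The forecast of 2.00 Å for C1-N2 came out 0.42 Å too long.

The oxygen side and the new bond are still open. The departing link has an O8-C6 distance of 1.34 Å at the reactant end of the path and an O8-C6 distance of 2.36 Å at the transition state. The new bond has an N2-C6 distance of 1.48 Å and an N2-C6 distance of 1.37 Å at the product end of the path.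

For the bookkeeping, bond orders are Wiberg bond orders in the IAO basis and charges are IAO charges, at B3LYP-D3(BJ)/def2-SVP. On the oxygen there is a charge of -0.31 e on O8 at the reactant end of the path and a charge of -0.59 e on O8 at the transition state. The nitrogen has a charge of -0.54 e on N2 at the reactant end of the path and a charge of -0.22 e on N2 at the transition state. The methylene carbon has a charge of -0.29 e on C3 at the reactant end of the path and a charge of -0.48 e on C3 at the transition state.

Around C6 the calculation has a bond order of 0.92 for N2-C6 and a bond order of 0.13 for O8-C6. The ring bond and the amino carbon's bond carry a bond order of 0.58 for C7-C3 and a bond order of 0.78 for C1-N2. The carbonyl and the alkene stand at a bond order of 1.42 for C7-O8 and a bond order of 1.05 for C1-C3.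

How far has each bond come? On the C6 side, O8-C6 has made 88% of its change in bond order, and N2-C6 has made 78% of its change in bond order. The guess that N2-C6 would drive the rest with the breaking bonds stretched only moderately does not hold for O8-C6, which by this measure is ahead of the new bond. On the ring side, C7-C3 has made 41% of its change in bond order, and C1-N2 has made 24% of its change in bond order. On average the four forming and breaking bonds stand at 58% of their change in bond order, with a synchronicity of 0.71 at the transition state. The blind forecast that the transition state would be central holds: this is a central transition state.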